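`O=c1o[cH:4][cH:9][cH:6][cH:2]1.C1CC1[CH:7]=[CH2:8]>>O=C1O[C@H:4]2[CH:9]=[CH:6][C@@H:2]1[CH2:8][C@H:7]2C1CC1`

`O=c1o[cH:4][cH:9][cH:6][cH:2]1.C[Si](C)(C)O[CH:7]=[CH2:8]>>C[Si](C)(C)O[C@@H:7]1[C@@H:4]2OC(=O)[C@@H:2]([CH:6]=[CH:9]2)[CH2:8]1`

One class holds both reactions shown: taken from left to right as drawn, either one is a Diels-Alder reaction of a 2-pyrone with an alkene.

The cyclopropyl member and the trimethylsiloxy member differ in a single group, the substituent on C7 of the alkene: a cyclopropyl ring in the first, and in the second a trimethylsiloxy group attached through its oxygen. The left-hand side of each reaction holds two molecules. One is the pyrone, whose ring runs from the carbonyl carbon through C2, C6, C9 and C4 to the ring oxygen. The other is the alkene, with C7 doubly bonded to the methylene end C8. The right-hand side of each reaction holds one molecule, a bridged bicycle with the ester link spanning C2 and C4. It has two bonds that the left-hand side lacks: C2-C8 and C4-C7. No connection between two atoms is gone, but bond orders differ between the sides. C8-C7 drops to a single bond, C2-C6 drops to a single bond, and C9-C4 drops to a single bond, while C6-C9 rises to a double bond. The changed group stands directly on C7, an atom whose bonds change, on both sides. On the left-hand side C7 is an alkene carbon bearing the group. On the right-hand side C7 is a saturated ring carbon bonded to C4 and C8, with the group next to both of these atoms.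

Which member has the lower, that is the more negative, reaction energy is said only for differences above 1.0 kcal/mol; a reaction energy is, for both members, the difference between the separate, relaxed molecules of the two sides, left-hand side subtracted from right-hand side; what is compared throughout is the electronic reaction energy at B3LYP-D3(BJ)/def2-SVP; structures are not part of the comparison: reactants and products are the gas-phase ones in both media.

The reaction energies in the gas phase are -25.5 kcal/mol (the cyclopropyl member) and -25.0 kcal/mol (the trimethylsiloxy member); the two differ by 0.5 kcal/mol: too close to call.

In a conductor-like polarizable continuum model of acetonitrile, -24.5 kcal/mol is computed as the reaction energy of the cyclopropyl member, -22.9 kcal/mol as that of the trimethylsiloxy member; the two differ by 1.6 kcal/mol, with the cyclopropyl member the lower.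

The difference, the trimethylsiloxy member's reaction energy less the cyclopropyl member's, is what a formal exchange would cost or give: the trimethylsiloxy member's reaction forwards together with the cyclopropyl member's backwards.

The step from the gas phase to the conductor-like model of acetonitrile changes the reaction energy of the cyclopropyl member by +1.0 kcal/mol and that of the trimethylsiloxy member by +2.1 kcal/mol; with its sign, the difference is +0.5 kcal/mol before and +1.6 kcal/mol after the change, 1.1 kcal/mol apart.

The count for this class covers 178 pairs built from 125 reactions: 0.4 kcal/mol is the median size of a difference's change, 1.0 kcal/mol that of a reaction energy's shift; in eight pairs out of ten the change is 0.8 kcal/mol or less; 124 pairs can be ranked in the gas phase, and in the conductor-like model of acetonitrile the ranking is unchanged in 115, reversed in none and lost, as too close, in 9; this pair is one of the pairs counted for the class.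

In the case of one more pair from this class, take the difference as it stands in the gas phase and use that value in the conductor-like model of acetonitrile: eight pairs out of ten stay within 0.8 kcal/mol; the ranking is kept in 115 of 124 ranked pairs; single reaction energies are shifted at least twice as much, 1.0 kcal/mol against 0.4 kcal/mol in the median; whether the continuum model is right in itself, these counts do not say.

Held against that rule, this pair's difference changes by 1.1 kcal/mol, outside the rule's 0.8 kcal/mol; no ranking can be given in the gas phase; in the conductor-like model of acetonitrile the cyclopropyl member is the lower.

How often such an estimate holds was counted on some computed cases of the class; for further cases it may hold less often.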